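`CC(=O)OCc1cc[c:3]([N:9]=[N+:2]=[N-:7])[n:8]c1`

The reactant is a pyridine ring with two substituents: an azide group on C3, the carbon joined directly to the ring nitrogen N8, and a methylene group bearing an acetate ester on the ring carbon opposite C3. The reaction as drawn is `CC(=O)OCc1cc[c:3]([N:9]=[N+:2]=[N-:7])[n:8]c1>>CC(=O)OCc1cc[c:3]2[n:9][n:2][n:7][n:8]2c1`. Between C3 and the carbon with the methylene group stand two unsubstituted ring carbons on one side, and N8 and one unsubstituted ring carbon on the other. In the azide chain, N9 is bonded to C3, N2 stands in the middle and bears the formal positive charge, and N7 is the terminal atom and bears the formal negative charge. Counted along the chain through C3, N7 lies four bonds from N8, so a bond between these two atoms closes a ring. The ester group takes no part in the bond changes: its atoms carry no labels, and neither do the methylene carbon or the four other ring carbons. One bond forms, N8-N7, and none breaks. N8 has two neighbours in the reactant and three in the product: C3, N7 and a ring carbon. C3-N9 gains double-bond character. The product as drawn bears no formal charges and is bicyclic: a five-membered ring of one carbon and four nitrogens shares an edge with the six-membered ring. C3 and N8 are the two atoms common to both rings. Both sides of the reaction hold the same atoms, and the step is a ring closure inside one molecule.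

Each number in a solvent rests on single points at the gas-phase geometries, in electronic energy at B3LYP-D3(BJ)/def2-SVP, and is set against the gas phase; the barrier is counted from the minimum at the reactant end of the path; up to 0.5 kcal/mol counts as about the same. The calculation assigns the closure of N8-N7 a barrier of 20.6 kcal/mol in the gas phase. For acetonitrile, the conductor-like model lowers the barrier by 1.4 kcal/mol; SMD lowers it by 2.3 kcal/mol. For toluene, the conductor-like model lowers the barrier by 0.7 kcal/mol; SMD lowers it by 1.4 kcal/mol. Acetonitrile leaves the barrier 0.7 kcal/mol below where toluene leaves it, both in the conductor-like model. By charge is meant the IAO charge. The labelled atoms are the ring nitrogen N8, the ring carbon C3 and the three azide nitrogens N9, N2 and N7; at them N8-N7 forms, C3-N9 gains double-bond character, and the bond order of N2-N7 changes. At the transition state the labelled atoms bear 0.37 e less charge, signs aside, than at the reactant end of the path. Of every 100 steps computed alike whose labelled atoms bear over 0.10 e less charge, signs aside, at the transition state, acetonitrile in the conductor-like model lowers the barrier in 31, leaves it about the same in 36 and raises it in 33: this step is one of the 31 with the lower barrier; in SMD acetonitrile lowers this step's barrier.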